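Here is what the forecaster looked at, and you will want it in front of you as well: `C/[N+:4]([CH2-:2])=[CH:7]/C.CCCC[C:9]#[CH:1]>>CCCC[C:9]1=[CH:1][CH2:2][N:4](C)[C@@H:7]1C`. The step drawn here, read from left to right, is a 1,3-dipolar cycloaddition of an azomethine ylide to an alkyne. Partner A is `[CH2-:2]/[N+:4](C)=[CH:7]\C`, which bears C2, N4 and C7, and partner B is `[CH:1]#[C:9]CCCC`, which bears C1 and C9.

What would the forecaster notice at once? The forecaster thought the two ends of the ylide were unequal. Look at the drawing with me. C2 is a bare methylene end with the formal negative charge, N4 carries a methyl group and the formal positive charge, and C7 holds a methyl group of its own. On the alkyne, C9 carries the butyl chain and C1 is the terminal carbon. Two bonds form, C7-C9 and C2-C1, and the ring that closes holds five atoms: C9, C1, C2, N4 and C7. The triple bond C9-C1 ends as the ring double bond, and the double bond C7-N4 ends as a single bond.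

The forecaster reasoned that C2 would be the stronger nucleophile and would reach its partner first. The forecaster expected the unsubstituted alkyne carbon C1 to be the accessible site. The forecaster judged that C7 and C9 would meet with a weaker drive because both carried substituents. What would that mean for the lengths? The forecaster expected C2-C1 to be clearly the shorter of the two forming bonds and C7-C9 to be the longer one.

And how high would the barrier be? The forecaster reasoned that the ylide was a very reactive dipole. It reasoned that a plain alkyl alkyne brought no activating group, so the barrier should stay clear of the smallest values. It expected the bending of the linear alkyne to add a further cost. Where on the path would the transition state sit? The forecaster concluded that it would lie early, since both forming bonds should still be long and the alkyne should be bent only slightly.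

Now turn to the calculation. Its saddle point comes with a single imaginary frequency of 318i cm-1, and the path has a single stage. What separates C7 from C9? The optimised structure has a C7-C9 distance of 2.48 Å at the transition state. The forecast of 2.48 Å for C7-C9 proved exactly right, which counts as a hit. And what separates C2 from C1? Here the same structure has a C2-C1 distance of 2.48 Å. The forecast of 2.18 Å for C2-C1 proved 0.30 Å too short. Go on to the product end of the path, where you find a C7-C9 distance of 1.52 Å at the product end of the path and a C2-C1 distance of 1.50 Å.

Next we go from distances to electrons, and you need one convention for that: the bond orders are of Wiberg's kind, in the IAO basis and the charges are IAO charges, at B3LYP-D3(BJ)/def2-SVP. What do the two new bonds carry at the saddle point? You find a bond order of 0.21 for C7-C9 at the transition state and a bond order of 0.24 for C2-C1. The bonds inside the partners stand at a bond order of 1.32 for C7-N4, a bond order of 1.33 for C2-N4 and a bond order of 2.62 for C9-C1. C7-C9 has covered 20% of the way to its product bond order, and C2-C1 has covered 21% of the way to its product bond order. On average the two forming bonds stand at 21% of their change in bond order. The blind forecast that the transition state would be early holds: this is an early transition state.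

What do the two new bonds do along the path? Along the path C2-C1 and C7-C9 change together, and C2-C1 and C7-C9 are about equally far along at the transition state. The calculation assigns a synchronicity of 0.97 at the transition state. C7-C9 makes up 45% of the stretching of the two forming bonds in the imaginary mode, and C2-C1 makes up 55% of the stretching of the two forming bonds in the imaginary mode.

Now for the energies, where you need one more convention: unless something else is named, barriers are counted from the complex of the two partners and given in electronic energy, in the gas phase, at ωB97M-V/def2-TZVP//B3LYP-D3(BJ)/def2-SVP. What does the step release from end to end? The computed profile has a reaction energy of -79.7 kcal/mol at ωB97M-V/def2-TZVP//B3LYP-D3(BJ)/def2-SVP in the gas phase, in electronic energy, between the minima at the two ends of the path.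

Which orbitals meet across the gap between the partners? The free molecules bring the HOMO of partner A at -4.1 eV at B3LYP-D3(BJ)/def2-SVP and the HOMO of partner B at -7.3 eV at B3LYP-D3(BJ)/def2-SVP. The gap from the HOMO of partner B to the LUMO of partner A at B3LYP-D3(BJ)/def2-SVP, 7.4 eV, is larger than the gap from the HOMO of partner A to the LUMO of partner B at B3LYP-D3(BJ)/def2-SVP, 5.1 eV.

What does it cost to distort the partners into place? The electronic distortion energy of partner A at B3LYP-D3(BJ)/def2-SVP in the gas phase, 6.7 kcal/mol, and that of partner B, 7.2 kcal/mol, are about the same. Opposite that cost stands an electronic interaction energy of -13.8 kcal/mol between the two distorted partners at the transition state at B3LYP-D3(BJ)/def2-SVP in the gas phase.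

And the barrier itself? With the saddle point and the minima on both sides kept as optimised at B3LYP-D3(BJ)/def2-SVP, the barrier in electronic energy above the complex of the two partners in the gas phase comes to 5.5 kcal/mol at B3LYP-D3(BJ)/def2-SVP, 4.4 kcal/mol at B3LYP-D3(BJ)/6-31G(d), 4.0 kcal/mol at PBE0-D3(BJ)/def2-SVP, 6.9 kcal/mol at ωB97X-D/def2-SVP and 7.0 kcal/mol at ωB97M-V/def2-TZVP. The blind forecast of 13.0 kcal/mol for the barrier in electronic energy above the complex of the two partners at ωB97M-V/def2-TZVP//B3LYP-D3(BJ)/def2-SVP in the gas phase proved 6.0 kcal/mol too high.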